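In the reactant `N/[CH:6]=[N:3]\[CH:7](N)[NH2:1]`, C7 carries two amino groups, one of them N1, and one hydrogen, and C6 carries one amino group and one hydrogen; N3 stands between these two carbons and bears neither hydrogen nor any other group. The product of the step is `N[CH:6](/[N:3]=[CH:7]/N)[NH2:1]`, an isomer of the reactant. What changes in this step is this: a carbon-nitrogen bond forms, a carbon-nitrogen bond breaks, a carbon-nitrogen single bond becomes a double bond and a carbon-nitrogen double bond becomes a single bond; the class of this step holds steps that start from one molecule, taken from a public data set and computed anew, that share one pattern of such changes with it. The sorting looks at the changing bonds and at which of them share an atom, at nothing beyond in the molecule; the members hold up to 10 non-hydrogen atoms. The reacting atoms are N1, C6, N3 and C7, and all four changing bonds join these atoms. The reactant holds a double bond between C6 and N3 and a single bond between N3 and C7, and C7 is the saturated carbon of the chain. N1 bears two hydrogens, and its one bond to carbon runs to C7. In the step N1 passes from C7 to C6 across N3: C7-N1 breaks and N1-C6 forms as a new bond. C6-N3 drops to a single bond and C7-N3 rises to a double bond. At the saddle point N1, C6, N3 and C7 form a ring of four atoms. In the product C6 bears two amino groups and one hydrogen, and C7 bears one amino group and one hydrogen. Geometries from B3LYP-D3(BJ)/def2-SVP; on them electronic energies in the gas phase, barriers from the minimum at the reactant end of the path. From B3LYP-D3(BJ)/def2-SVP to ωB97M-V/def2-TZVP this step's barrier goes from 60.7 kcal/mol to 59.1 kcal/mol: by -1.6 kcal/mol. Over 116 steps of the class, computed alike, that change has a median of -1.3 kcal/mol; its middle eight tenths run from -3.4 kcal/mol to +0.4 kcal/mol: this step lies inside that span. Here the allowance outweighs the class's median move, -1.3 kcal/mol; for a next step of this class computed alike, add the class's median to its barrier at B3LYP-D3(BJ)/def2-SVP and allow 2.1 kcal/mol either way for the barrier at ωB97M-V/def2-TZVP: eight of ten or more of the counted steps lay inside. If nothing is added, this step's barrier at B3LYP-D3(BJ)/def2-SVP is 1.6 kcal/mol off the one at ωB97M-V/def2-TZVP; with the median added the sum reads 59.4 kcal/mol and misses by 0.3 kcal/mol: within the allowance. The 116 steps counted include this step.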